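`C/[N:8]=[C:6](\C)[N:1](O)[C:7](C)=O`

Student: If I swap the methyl group on C6 for an amino group, what happens to the barrier of this acetyl shift?

Start with the drawn structures. In the methyl member the step is `C/[N:8]=[C:6](\C)[N:1](O)[C:7](C)=O>>C[N:8]([C:7](C)=O)/[C:6](C)=[N:1]/O`, and in the amino member it is `C/[N:8]=[C:6](\N)[N:1](O)[C:7](C)=O>>C[N:8]([C:7](C)=O)/[C:6](N)=[N:1]/O`. The acetyl carbon C7 sits on N1, which also carries a hydroxyl group. C6 is bonded to N1 and is doubly bonded to N8, which carries a methyl group. In the step C7-N8 forms and N1-C7 breaks. The reacting atoms N1, C6, N8 and C7 close a ring of four atoms at the transition state. The group that is changed sits on C6. C6 itself gains or loses no neighbour, but it stands next to both nitrogens between which the acetyl group moves.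

What would one say from the structures alone? The forecaster pictured the two nitrogens and C6 as a fragment with positive character at the saddle point. The forecaster reasoned that a methyl group would do little for such a fragment. It reasoned that the amino group would push electron density toward N8 and would spread the positive character over three nitrogens. The forecaster thought that this help should count for more at the transition state than in the reactant, and it thought that the extra conjugation in the amino reactant would take back part of the advantage. The amino member was therefore expected to cross with the lower barrier.

Now we need energies, and a convention for them: energies are given in electronic energy at ωB97M-V/def2-TZVP//B3LYP-D3(BJ)/def2-SVP in the gas phase, unless something else is named, and a barrier is counted from the minimum at the reactant end of the path. For the two climbs, the calculation gives that the barrier in electronic energy above the minimum at the reactant end of the path at ωB97M-V/def2-TZVP//B3LYP-D3(BJ)/def2-SVP in the gas phase of the amino member and that of the methyl member lie 0.8 kcal/mol apart, which counts as about the same.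

Next look at each transition state, bond by bond. A word on the measure: the bond orders are of Wiberg's kind, in the IAO basis, at B3LYP-D3(BJ)/def2-SVP. N8 is the atom that the amino group was meant to help, and its new bond is C7-N8. In the calculated geometry N1-C7 at the transition state of the methyl member, 1.70 Å, is shorter than C7-N8, 1.80 Å. Likewise, C7-N8 at the transition state of the amino member, 1.81 Å, is longer than N1-C7, 1.68 Å. On how far the two bonds have come, N1-C7 and C7-N8 are about equally far along at the transition state of the methyl member, and N1-C7 and C7-N8 are about equally far along at the transition state of the amino member. Along the path, the transition state is central in both members. Side by side, the two members are about the same in the C7-N8 distance, the N1-C7 distance, the mean share of their change in bond order that the two forming and breaking bonds have made and the synchronicity, all at the transition state.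

Then ask where the step ends. According to the calculation, the reaction energy in electronic energy between the minima at the two ends of the path at ωB97M-V/def2-TZVP//B3LYP-D3(BJ)/def2-SVP in the gas phase for the methyl member, -16.1 kcal/mol, and that for the amino member, -15.2 kcal/mol, are about the same.

That leaves your question about the barrier: the blind forecast that the amino member would have the lower barrier does not hold: the barrier in electronic energy above the minimum at the reactant end of the path at ωB97M-V/def2-TZVP//B3LYP-D3(BJ)/def2-SVP in the gas phase for the methyl member, 22.2 kcal/mol, and that for the amino member, 23.0 kcal/mol, are about the same.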